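I begin with what the forecaster had. It saw the structures, the bonds that change, the level, the medium and the questions asked. It saw no number of the calculation. So I take the same seat and read the drawing myself.

The step as drawn: `O=C1CC[N+:1](=[CH2:9])[N-:7]1.C/[CH:6]=[CH:2]/[N+](=O)[O-]>>C[C@@H:6]1[CH2:9][N:1]2CCC(=O)[N:7]2[C@H:2]1[N+](=O)[O-]`. The step drawn here, read from left to right, is a 1,3-dipolar cycloaddition of an azomethine imine to an alkene. Partner A is `[CH2:9]=[N+:1]1CCC(=O)[N-:7]1`, which bears N1, N7 and C9, and partner B is `C/[CH:6]=[CH:2]/[N+](=O)[O-]`, which bears C2 and C6.

I start with partner A. It is a five-membered ring with a carbonyl group. N1 is the positive nitrogen and carries the methylene carbon C9 outside the ring. N7 is the negative nitrogen, bonded to N1 and to the carbonyl carbon. Partner B is an open chain. C2 bears the nitro group and C6 bears the methyl group. C2 and C6 share the double bond.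

Now the bonds. C9-C6 forms. N7-C2 forms. C9-N1 drops to a single bond. C6-C2 drops to a single bond. The product holds two five-membered rings. I commit to that reading and move on.

I turn now to what the forecaster reasoned. The forecaster reasoned that the nitro group would make C6 the electrophilic end of the double bond. It mistook C9 for the nucleophilic end of the dipole, which in an azomethine imine is the terminal nitrogen, N7. The forecaster expected C9 to pair with C6, with N7 closing onto C2 in the same step. It reasoned that the methyl group on C6 would lengthen the C9-C6 distance. The forecaster expected the N7-C2 contact to stay long because N7, on that mistaken view of the dipole, would be the less nucleophilic end, and because the nitro group would shield C2. The forecaster reasoned that a barrier counted from the complex would leave the cost of bringing the partners together largely paid. It expected the free-energy correction to add to the electronic barrier. The forecaster concluded that the transition state would be central overall, and it guessed a figure for the barrier and for each contact.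

Now the calculation. I go to the saddle point and take the carbon-carbon contact. The optimised structure has C9-C6 at 2.00 Å at the transition state. The forecast of 2.15 Å for C9-C6 turned out 0.15 Å too long, which counts as a hit.

I turn to the nitrogen-carbon contact. The same structure has N7-C2 at 2.46 Å. The forecast of 2.50 Å for N7-C2 turned out 0.04 Å too long, which counts as a hit.

I want a yardstick for those two distances. The finished ring carries C9-C6 at 1.55 Å at the product end of the path and N7-C2 at 1.43 Å.

Distances alone leave me short of the shape of the saddle point. I need numbers for the bonding. Charges are IAO charges and bond orders are Wiberg bond orders in the IAO basis, at B3LYP-D3(BJ)/def2-SVP. The saddle point carries C9-C6 with a bond order of 0.50 at the transition state and N7-C2 with a bond order of 0.21. Beside them sit C9-N1 with a bond order of 1.29 and C6-C2 with a bond order of 1.39, the two drawn double bonds.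

How far along is each new bond? C9-C6 has made 50% of its change in bond order, and N7-C2 has made 19% of its change in bond order. On average the two forming bonds stand at 35% of their change in bond order.

That brings me to the look of the transition state. The blind forecast that the transition state would be central does not hold: the transition state is early.

Does the path stop anywhere on the way? The path runs in one stage.

What about charge? Partner A has given up 0.18 e of charge at the transition state, and partner B has taken up 0.18 e of charge at the transition state.

Energy comes at the end. Here the level is ωB97M-V/def2-TZVP//B3LYP-D3(BJ)/def2-SVP in the gas phase, energies are told in free energy (low modes after Grimme, 1 M) and a barrier is measured from the complex of the two partners, save where something else is named. Between its two ends the step has a reaction energy that comes to -26.5 kcal/mol in free energy (low modes after Grimme, 1 M) between the minima at the two ends of the path at ωB97M-V/def2-TZVP//B3LYP-D3(BJ)/def2-SVP in the gas phase.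

Now the climb, level by level. Keeping the structures of the saddle point and of the minima on both sides as B3LYP-D3(BJ)/def2-SVP gave them, the barrier in free energy (low modes after Grimme, 1 M) above the complex of the two partners in the gas phase is 13.3 kcal/mol at B3LYP-D3(BJ)/def2-SVP, 10.8 kcal/mol at PBE0-D3(BJ)/def2-SVP, 13.0 kcal/mol at PBE0-D3(BJ)/def2-TZVP, 14.7 kcal/mol at ωB97X-D/def2-SVP and 17.3 kcal/mol at ωB97M-V/def2-TZVP. The blind forecast of 19.0 kcal/mol for the barrier in free energy (low modes after Grimme, 1 M) above the complex of the two partners at ωB97M-V/def2-TZVP//B3LYP-D3(BJ)/def2-SVP in the gas phase turned out 1.7 kcal/mol too high, which counts as a hit.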